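`C/[CH:2]=[N+:9](/C)[O-:5].NC(=O)[CH:6]=[CH2:7]>>C[C@H:2]1[N:9](C)[O:5][C@@H:6](C(N)=O)[CH2:7]1`

`C/[N+:9]([O-:5])=[CH:2]/C1CC1.NC(=O)[CH:6]=[CH2:7]>>C[N:9]1[O:5][C@H:6](C(N)=O)[CH2:7][C@@H:2]1C1CC1`

Read from left to right, both reactions drawn here are of one class: each is a 1,3-dipolar cycloaddition of a nitrone to an alkene.

Both reactions use one alkene, a three-carbon chain whose double bond C7-C6 ends in the methylene carbon C7 and whose C6 bears the carbamoyl group. Both also use a nitrone, with a double bond C2-N9, a methyl group on N9, and O5 on N9 as the negatively charged oxygen, N9 carrying the positive charge. In each reaction, two bonds form: C2-C7 closes between the nitrone carbon and the methylene carbon, and O5-C6 closes between the nitrone oxygen and the carbon bearing the carbamoyl group. No bond is drawn as breaking outright: C2-N9 drops to a single bond, and C7-C6 drops to a single bond. The one change lies on C2, which also carries a hydrogen. In the methyl member the group there is a methyl group; in the cyclopropyl member it is a cyclopropyl ring, joined to C2 through one ring carbon. This group sits directly on an atom that gains a bond. Each product is a neutral five-membered ring of O5, N9, C2, C7 and C6, with the methyl group on N9, the carbamoyl group on C6, and the member's own group on C2.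

The kind of energy and the medium stay the same throughout: electronic energy, in the gas phase; a barrier means, for both members, the height above the separated molecules; the energies at both levels rest on the geometries optimised at B3LYP-D3(BJ)/def2-SVP; gaps of 1.0 kcal/mol or less are left uncalled.

At B3LYP-D3(BJ)/def2-SVP, the methyl member has a barrier of 3.0 kcal/mol and the cyclopropyl member one of 2.4 kcal/mol: 0.6 kcal/mol apart, and so too close to call.

At ωB97M-V/def2-TZVP one finds a barrier of 9.3 kcal/mol for the methyl member and of 7.9 kcal/mol for the cyclopropyl member; between the two lies a gap of 1.4 kcal/mol, the cyclopropyl member being the lower.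

From B3LYP-D3(BJ)/def2-SVP to ωB97M-V/def2-TZVP the methyl member's barrier moves by +6.3 kcal/mol and the cyclopropyl member's by +5.5 kcal/mol; the gap between the two, counted as the cyclopropyl member's barrier less the methyl member's, changes from -0.6 kcal/mol to -1.4 kcal/mol, by 0.8 kcal/mol.

With 153 pairs of 197 reactions of this class counted, barriers move by 5.3 kcal/mol in the median, gaps by 0.6 kcal/mol, each taken without its sign; in eight of ten pairs the gap moves by 1.2 kcal/mol at most; where the gap is called at B3LYP-D3(BJ)/def2-SVP, in 94 pairs, the order holds at ωB97M-V/def2-TZVP in 70, turns in none and is too close to call in 24; the count holds this pair too.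

Should a further pair of this class come up, the gap at ωB97M-V/def2-TZVP is usually found within 1.2 kcal/mol of the gap at B3LYP-D3(BJ)/def2-SVP; a barrier by itself moves by 5.3 kcal/mol in the median, at least twice as far as a gap (0.6 kcal/mol); none of these numbers says how accurate either level is.

With 0.8 kcal/mol, the move of this pair's gap lies within the 1.2 kcal/mol that eight of ten keep; the order of the two is too close to call at B3LYP-D3(BJ)/def2-SVP and called at ωB97M-V/def2-TZVP, with the cyclopropyl member the lower.

How often such an estimate holds was counted on some computed cases of the class; for further cases it may hold less often.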